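`CC(=O)O[C:9](C)(C)[C:2](=O)[N:7]=[N+:6]=[N-:1]>>CC(=O)O[C:9](C)(C)[N:7]=[C:2]=O.[N:6]#[N:1]`

`C[Si](C)(C)O[C:9](C)(C)[C:2](=O)[N:7]=[N+:6]=[N-:1]>>C[Si](C)(C)O[C:9](C)(C)[N:7]=[C:2]=O.[N:6]#[N:1]`

The pair shown is made of two reactions of a single class: from left to right as drawn, a Curtius rearrangement each time.

The acetoxy member has an acetoxy group on C9 where the trimethylsiloxy member has a trimethylsiloxy group; nothing else differs between the two structures. On the left-hand side of each reaction stands one molecule, an acyl azide: C9 carries two methyl groups and the varied group, and it is bonded to the carbonyl carbon C2, which in turn carries the azide chain N7, N6, N1. On the right-hand side stand two molecules: an isocyanate, in which C9 carries N7 and the chain runs on from N7 through C2 to oxygen, and a nitrogen molecule made of N6 and N1. The bonds change alike in both members. The new bond is C9-N7. C9-C2 breaks, and N7-N6 breaks. C2-N7, a single bond in the azide, rises to a double bond in the isocyanate. N6-N1 is drawn double on the left-hand side and triple on the right-hand side. The varied group is bonded through its oxygen to C9 on both sides, so it sits directly on an atom whose bonds change. On the left-hand side C9 links it to C2, on the right-hand side to N7.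

In the solvent model no structure is relaxed again: reactants and products stand as optimised in the gas phase; two reaction energies within 1.0 kcal/mol of each other are too close to call; otherwise the more negative one is named as the lower; right-hand side less left-hand side, taken between the separate, relaxed molecules of the two sides: that is either member's reaction energy; the four reaction energies are electronic energies, computed at B3LYP-D3(BJ)/def2-SVP.

Taken in the gas phase, the reaction energy is -46.8 kcal/mol in the acetoxy member's case and -48.6 kcal/mol in the trimethylsiloxy member's; the trimethylsiloxy member's reaction energy is the lower of the two, by 1.8 kcal/mol.

For the reaction energy in a conductor-like polarizable continuum model of toluene the calculation returns -46.3 kcal/mol for the acetoxy member and -48.5 kcal/mol for the trimethylsiloxy member; the trimethylsiloxy member's reaction energy is the lower of the two, by 2.2 kcal/mol.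

Run the trimethylsiloxy member's reaction forwards and the acetoxy member's backwards, on paper: the energy of that exchange is the trimethylsiloxy member's reaction energy less the acetoxy member's.

From the gas phase to the conductor-like model of toluene, +0.5 kcal/mol is the shift of the acetoxy member's reaction energy and +0.1 kcal/mol that of the trimethylsiloxy member's; the difference was -1.8 kcal/mol and becomes -2.2 kcal/mol: a change of 0.4 kcal/mol.

For 297 pairs from 203 reactions of the class, a reaction energy shifts by 0.3 kcal/mol in the median, a difference by 0.2 kcal/mol (sizes only); eight in ten differences change by 0.5 kcal/mol at most; for the 148 pairs that can be ranked in the gas phase, the ranking in the conductor-like model of toluene is the same in 139, reversed in none and too close to call in 9; that count includes this pair.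

If the pair is a new one of this class, carry the difference in the gas phase over unchanged; eight times out of ten the difference in the conductor-like model of toluene lies within 0.5 kcal/mol of that; the ranking is kept in 139 of 148 ranked pairs; the 0.2 kcal/mol of a difference compares with 0.3 kcal/mol for a reaction energy on its own: larger, though not double; the accuracy of the continuum model is not what these counts test.

The rule, applied to this pair, misses by 0.4 kcal/mol, within the 0.5 kcal/mol allowed; in the gas phase as in the conductor-like model of toluene, the lower reaction energy belongs to the trimethylsiloxy member.

How often such an estimate holds was counted on some computed cases of the class; for further cases it may hold less often.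

With the geometries unchanged, a better level, ωB97M-V/def2-TZVP, gives gas-phase reaction energies of -56.3 kcal/mol for the acetoxy member and -58.6 kcal/mol for the trimethylsiloxy member.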